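What does it cost to close this ring? We put the step on the board as drawn: `Fc1cc(c([c:6]c1N(C[CH:4]=[CH2:9])C(/C(C#N)=C(\O)C)=O)O[C@H](CC)C)-c1ccc(F)nc1>>[C@H:4]1([CH2:9])[c:6]2c(N(C1)C(/C(C#N)=C(/C)O)=O)c(F)cc(c2O[C@H](CC)C)-c1ccc(nc1)F`. As drawn, the step is a closure of a five-membered ring by an aryl radical at an allyl group.

Let us read the left side slowly. The aromatic ring carries a radical carbon, C6. On one side of C6 stands the ring carbon bearing the sec-butoxy oxygen, and on the other the ring carbon bearing nitrogen. That nitrogen holds two groups: the allyl group, with its double bond between C4 and C9, and an amide carbonyl that leads on to a carbon with a cyano group. Now the right side. One new bond closes the ring: C4-C6 forms. C9-C4 drops to a single bond, and the unpaired electron is drawn on C9, a methylene end. No bond breaks outright.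

So we have two distances to ask about. How close do C4 and C6 come at the transition state, and how much has the double bond stretched there? We take the double bond as drawn in the reactant, with C9-C4 at 1.32 Å in the path's first minimum. The saddle point has a C4-C6 distance of 2.30 Å at the saddle point, next to C9-C4 at 1.34 Å in the transition structure. On the right of the board we write C4-C6 at 1.53 Å at the product end, beside a C9-C4 length of 1.48 Å at the end of the path.

Now the cost, and a word on the numbers: gas-phase electronic energy is meant, counted from the reactant-side minimum. The source of both energies and geometries is OrbMol v2, which is a neural network potential. For this ring closure we find a 3.1 kcal/mol barrier. And where does the step finish? The calculation returns a reaction energy that comes to -32.8 kcal/mol between the minima at either end. The barrier is that of one initial conformer. The potential imitates ωB97M-V/def2-TZVPD.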